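What sits on the reacting atoms in `COC(=O)[CH:2]=[N+:3]=[N-:5].C[N:1]=[CH2:8]>>COC(=O)[C@@H:2]1[N:3]=[N:5][N:1](C)[CH2:8]1`? As drawn, from left to right, this step is a 1,3-dipolar cycloaddition of a diazo compound to an imine.

What does the diazo compound bring? In `COC(=O)[CH:2]=[N+:3]=[N-:5]`, C2 carries one hydrogen and a methyl ester group, whose carbonyl carbon is bonded directly to C2. C2 is doubly bonded to N3, and N3 is doubly bonded to the terminal nitrogen N5. N3 bears a formal positive charge and N5 a formal negative charge.

What does the imine bring? In `C[N:1]=[CH2:8]`, N1 carries a methyl group, and C8 is a methylene end with two hydrogens. C8 and N1 share a double bond, and neither atom bears a formal charge.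

Which new bonds join the two molecules? Each end of the three-atom chain C2, N3, N5 meets one end of the imine. C2-C8 forms as a new carbon-carbon bond, joining the ester-bearing carbon to the methylene carbon. N5-N1 forms as a new nitrogen-nitrogen bond, joining the terminal nitrogen to the methyl-bearing nitrogen. At the saddle point the reacting atoms form a ring of five atoms.

What becomes of the bonds already there? C2-N3 drops to a single bond, and C8-N1 drops to a single bond. N3 and N5 are drawn with a double bond on both sides of the arrow.

What is new in the product? In `COC(=O)[C@H:2]1[CH2:8][N:1](C)[N:5]=[N:3]1`, a ring of five atoms has closed, with three nitrogens in a row and no formal charges. C2 now bears its hydrogen and the ester group as a drawn stereocentre, C8 is a ring methylene, and N1 bears its methyl group.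

The geometries come from B3LYP-D3(BJ)/def2-SVP; the barriers, electronic energies in the gas phase, count from the separated molecules. -6.5 kcal/mol: by so much this step's barrier moves from B3LYP/def2-SVP, 24.7 kcal/mol, to B3LYP-D3(BJ)/def2-SVP, 18.2 kcal/mol. Over 54 steps of the class, computed alike, that change has a median of -8.5 kcal/mol; its middle eight tenths run from -10.2 kcal/mol to -6.6 kcal/mol: this step lies over the upper end of that span. What to allow for on a next step of this class computed alike: 1.9 kcal/mol around the barrier at B3LYP/def2-SVP with the class's median added, as in eight of ten or more of these steps. For this step the sum did not come within the allowance: 16.2 kcal/mol, 2.0 kcal/mol from its barrier at B3LYP-D3(BJ)/def2-SVP; without the median added the miss is 6.5 kcal/mol; this step is one of the 54 steps counted.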